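Bonds to make in `O=C(C(F)(F)F)[C:6]#[N+:1][S-:3].c1csc([CH:4]=[O:5])c1>>O=C(C(F)(F)F)[C:6]1=[N:1][S:3][O:5][C@H:4]1c1cccs1`: C6-C4 and S3-O5, with none broken outright.

The step drawn here, read from left to right, is a 1,3-dipolar cycloaddition of a nitrile sulfide to a carbonyl group.

This way round is one of two ways in which these two partners could add; calculation alone does not settle which way such partners take in an experiment.

In the nitrile sulfide, C6 is triple-bonded to N1, and N1 is bonded to the terminal S3. N1 carries the formal plus charge and S3 the formal minus charge. The other substituent on C6 is a ketone carbonyl whose carbon also bears a trifluoromethyl group. The second molecule is an aldehyde: C4 is double-bonded to O5 and carries one hydrogen. C4 is attached directly to a thiophene ring, at the carbon next to the ring sulfur, and that sulfur is a separate atom from S3. Thiophene is a five-membered ring of four carbons and one sulfur.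

On the product side, C6-C4 joins the two carbons, and S3-O5 joins the sulfur end of the nitrile sulfide to the aldehyde oxygen. The new ring has five members. Its sequence is C6, N1, S3, O5, C4, closing back on C6. C6-N1 is drawn as a double bond there, down from the triple bond of the starting material. C4-O5 drops to a single bond. Both formal charges are gone, and the product is drawn neutral at N1 and S3. C4 now has four different substituents: hydrogen, the thiophene ring, O5 and C6, and the drawing gives it one defined configuration.

One level serves throughout, B3LYP-D3(BJ)/def2-SVP, and the energies are electronic; the structures are the gas-phase ones throughout, and a solvent model is laid on them in single-point calculations; as its zero a barrier has the separated molecules. From the gas phase to a conductor-like polarizable continuum model of toluene this step's barrier goes from 10.8 kcal/mol to 12.1 kcal/mol; the shift with the change of medium is +1.3 kcal/mol. Looking at all 52 counted steps of this class, the barrier shifts by a median of +1.9 kcal/mol, in eight of ten steps by +1.2 kcal/mol to +2.7 kcal/mol; this step does not belong to those counted and lies within that span; the remark given above for this step is of the kind for which most steps were kept out of such counts. For a further step that belongs to this class, its barrier in the gas phase plus 1.9 kcal/mol stands for the one in the conductor-like model of toluene, plus or minus 0.8 kcal/mol, the farthest that the span runs from its median; such a margin leaves the continuum model's own error aside. Carried out on this step, the rule gives 10.8 kcal/mol plus 1.9 kcal/mol, that is 12.7 kcal/mol; the calculation in the conductor-like model of toluene gives 12.1 kcal/mol; the gap, 0.6 kcal/mol, lies inside the margin; had nothing been added, 1.3 kcal/mol would lie between the two.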